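`C=[C:8]=[C:1](C)[NH:4][CH:9]=O`

In step 1 C8-C9 forms and C9-N4 breaks. That statement is read here against the drawings of the two sides. The reactant is `C=C=C(C)NC=O`, with labels `C=[C:8]=[C:1](C)[NH:4][CH:9]=[O:5]`. Its carbon skeleton holds a cumulated pair of double bonds: an unlabelled terminal methylene carbon is doubly bonded to C8, and C8 is doubly bonded to C1. C1 carries a methyl group and the nitrogen N4. N4 carries one hydrogen and the formyl carbon C9, whose oxygen is O5. As drawn, this is a formamide whose nitrogen sits on the substituted carbon of an allene.

What the first step leaves behind is `[H]/N=C(\C)C(=C)C=O`, with labels `[H]/[N:4]=[C:1](\C)[C:8](=C)[CH:9]=[O:5]`. In this product the formyl group stands on C8, and N4 has its hydrogen and C1 as its neighbours. Two other bonds are drawn differently on the two sides. C1-C8 drops to a single bond, and C1-N4 rises to a double bond. The cumulated unit is gone: C8 keeps a double bond to the terminal methylene carbon alone. The product reads as an imine bonded at C1 to the alpha carbon of an unsaturated aldehyde.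

The atoms whose bonds change are C8, C1, N4 and C9, and at the saddle point the reacting atoms form a ring of four atoms. How far apart are the formyl carbon and its two partners in that ring? The optimised saddle point has C9-N4 at 1.56 Å and C8-C9 at 1.93 Å at the saddle point of step 1. Bond orders add a second measure; by bond order is meant the Wiberg bond order in the IAO basis, by charge the IAO charge, at B3LYP-D3(BJ)/def2-SVP on the data set's geometries. For the two bonds at C9 the calculation finds a C9-N4 bond order of 0.79 at the saddle point of step 1 and a C8-C9 bond order of 0.50. The two bonds that change their drawn order show a C1-C8 bond order of 1.30 and a C1-N4 bond order of 1.47. These figures describe one picture, set beside its two sides.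

An atom keeps its label through the whole chain. Among like atoms of a molecule, which one carries a label on is our convention, no finding.

The second step has `[H]/[N:4]=[C:1](\C)[C:8](=C)[CH:9]=[O:5]` as its reactant. In step 2 C1-O5 forms and C1-C8 breaks. In the reactant C1 is bonded to N4, to its methyl group and to C8, and O5 is the doubly bonded oxygen of the formyl group on C8. The product is `[H]/N=C(\C)OC=C=C`, with labels `[H]/[N:4]=[C:1](\C)[O:5][CH:9]=[C:8]=C`. There C1 keeps its imine nitrogen and its methyl group, and its third neighbour is O5. The oxygen now bridges C1 and C9. Again two bonds change their drawn order. C8-C9 rises to a double bond, and C9-O5 drops to a single bond. In the product C8 is doubly bonded on both sides, to C9 and to the terminal methylene carbon, and a cumulated unit is drawn there. What was an aldehyde group in the reactant is an ether-type oxygen in the product, and the imine has become an imidate ester.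

The atoms involved, C1, C8, C9 and O5, form a ring of four atoms at the transition state. Which distances does C1 keep to the carbon it gives up and to the oxygen it takes? At this saddle point the structure shows C1-O5 at 1.71 Å and C1-C8 at 1.98 Å at the saddle point of step 2. The bond orders of these two contacts are a C1-O5 bond order of 0.54 and a C1-C8 bond order of 0.45. Within the three-atom unit between them the computed values are a C8-C9 bond order of 1.38 and a C9-O5 bond order of 1.42.

From the first structure to the last, by the labels: C8-C9 and C1-O5 are there at the end and were not at the start; C9-N4 and C1-C8 were there at the start and are not at the end.

One matter is left as a question. Is a ring of four the one arrangement in which these shifts can be drawn? The structures say which bonds change; on heights they are silent, and the energies come next.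

The energies are electronic energies, without zero-point or thermal corrections; the level is B3LYP-D3/TZVP, the medium the gas phase; a barrier counts from the molecule before its step, optimised on its own. Energies: the RGD1 data set's own, at B3LYP-D3/TZVP; bond orders and charges: ours, at B3LYP-D3(BJ)/def2-SVP on its geometries; the set tied each saddle point to its reaction by a trained classifier and reports no path followed from any of them at a DFT level. The data set lists step 1 in the opposite direction: there the side told here as the reactant is listed as the product, and the barrier told here is counted from the data set's own energies of the saddle point and of that side. Each step is an entry of its own in the data set; we have joined them: one entry's product is the next entry's reactant, and its energies in the two entries agree within 0.05 kcal/mol. Whether a molecule would take this road, the numbers do not say. The profile in kcal/mol, heights counted from the starting molecule: step 1, a barrier of 43.0 to a saddle point at 43.0, product at -5.2; step 2, a barrier of 76.2 to a saddle point at 71.0, product at 17.1.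

At the product of the first step two directions can be compared: from the product of step 1 it is 48.2 kcal/mol back over step 1's saddle point and 76.2 kcal/mol on over step 2's: the way back is the lower one. As to the top of this road: the highest point of this chain is the saddle point of step 2, 71.0 kcal/mol above the starting molecule. The arithmetic of that height is short: the product of step 1 lies 5.2 kcal/mol below the starting molecule; step 2's barrier is 76.2 kcal/mol; so its saddle point lies 71.0 kcal/mol above the starting molecule. As to the last side: the end of this chain lies 17.1 kcal/mol above the starting molecule. Finally, the largest barrier, 76.2 kcal/mol, is step 2's, and no rise to a later saddle point is larger: judged by electronic energy, step 2 is the slowest step of this chain.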